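Question: for the addition of `C[N:5]=[N+:9]=[N-:3]` to `CC(=O)O[C:7]1=[CH:2]CCC1`, how does the computed barrier differ from one level of theory to another when every level uses the same optimised structures?

The bonds change within a ring of five atoms at the saddle point: N5, N9 and N3 from the azide, C7 and C2 from the alkene. With labels the reaction is `C[N:5]=[N+:9]=[N-:3].CC(=O)O[C:7]1=[CH:2]CCC1>>CC(=O)O[C@:7]12CCC[C@H:2]1[N:5](C)[N:9]=[N:3]2`. In the azide `C[N:5]=[N+:9]=[N-:3]`, N5 carries the methyl group, N9 is the middle nitrogen with the formal positive charge, and N3 is the terminal nitrogen with the formal negative charge. In the enol acetate `CC(=O)O[C:7]1=[CH:2]CCC1`, C7 carries the acetoxy group and C2 carries a hydrogen; the two are joined by the double bond of a carbocycle of five carbons. Two bonds form: N5-C2 is a new bond, and N3-C7 is a new bond. C2-C7 drops to a single bond, and N5-N9 drops to a single bond. The product `CC(=O)O[C@]12CCC[C@H]1N(C)N=N2` is bicyclic, with the new heterocycle joined to the carbocycle along the bond between the two former alkene carbons.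

The saddle point and the minima on both sides were optimised at B3LYP-D3(BJ)/def2-SVP in the gas phase; each other level is a single point on those structures. What does going from the geometry's own level to each of the others do to the barrier? What are the barriers themselves, and what are the reaction energies?

The convention comes before any number: energies are given in electronic energy at B3LYP-D3(BJ)/def2-SVP in the gas phase, unless something else is named, and a barrier is counted from the separated molecules.

The shifts are taken one by one, beginning with the same functional in another basis set. Set against B3LYP-D3(BJ)/def2-SVP, B3LYP-D3(BJ)/def2-TZVP//B3LYP-D3(BJ)/def2-SVP raises the barrier, counted from the separated molecules, by 4.6 kcal/mol, both in electronic energy in the gas phase. Set against B3LYP-D3(BJ)/def2-SVP, PBE0-D3(BJ)/def2-TZVP//B3LYP-D3(BJ)/def2-SVP raises the barrier, counted from the separated molecules, by 4.4 kcal/mol, both in electronic energy in the gas phase. Then come the two levels that share a functional of their own. Set against B3LYP-D3(BJ)/def2-SVP, M06-2X/6-31G(d)//B3LYP-D3(BJ)/def2-SVP raises the barrier, counted from the separated molecules, by 2.9 kcal/mol, both in electronic energy in the gas phase. Set against B3LYP-D3(BJ)/def2-SVP, M06-2X/6-311+G(d,p)//B3LYP-D3(BJ)/def2-SVP raises the barrier, counted from the separated molecules, by 4.1 kcal/mol, both in electronic energy in the gas phase. One level remains. Set against B3LYP-D3(BJ)/def2-SVP, ωB97X-D/6-311+G(d,p)//B3LYP-D3(BJ)/def2-SVP raises the barrier, counted from the separated molecules, by 5.6 kcal/mol, both in electronic energy in the gas phase.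

Now the barriers. The geometry's own level has a barrier in electronic energy above the separated molecules at B3LYP-D3(BJ)/def2-SVP in the gas phase that comes to 11.3 kcal/mol. Next stands a barrier in electronic energy above the separated molecules at B3LYP-D3(BJ)/def2-TZVP//B3LYP-D3(BJ)/def2-SVP in the gas phase that comes to 15.9 kcal/mol. The calculation then gives a barrier in electronic energy above the separated molecules at PBE0-D3(BJ)/def2-TZVP//B3LYP-D3(BJ)/def2-SVP in the gas phase that comes to 15.6 kcal/mol. After it comes a barrier in electronic energy above the separated molecules at M06-2X/6-31G(d)//B3LYP-D3(BJ)/def2-SVP in the gas phase that comes to 14.1 kcal/mol. The companion single point yields a barrier in electronic energy above the separated molecules at M06-2X/6-311+G(d,p)//B3LYP-D3(BJ)/def2-SVP in the gas phase that comes to 15.3 kcal/mol. The series closes with a barrier in electronic energy above the separated molecules at ωB97X-D/6-311+G(d,p)//B3LYP-D3(BJ)/def2-SVP in the gas phase that comes to 16.8 kcal/mol.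

The reaction energies take the same order. The optimisation itself leads to a reaction energy in electronic energy between the separate, relaxed molecules of the two sides at B3LYP-D3(BJ)/def2-SVP in the gas phase that comes to -35.2 kcal/mol. Next is a reaction energy in electronic energy between the separate, relaxed molecules of the two sides at B3LYP-D3(BJ)/def2-TZVP//B3LYP-D3(BJ)/def2-SVP in the gas phase that comes to -28.3 kcal/mol. Then there is a reaction energy in electronic energy between the separate, relaxed molecules of the two sides at PBE0-D3(BJ)/def2-TZVP//B3LYP-D3(BJ)/def2-SVP in the gas phase that comes to -36.9 kcal/mol. The fourth entry is a reaction energy in electronic energy between the separate, relaxed molecules of the two sides at M06-2X/6-31G(d)//B3LYP-D3(BJ)/def2-SVP in the gas phase that comes to -42.6 kcal/mol. The fifth is a reaction energy in electronic energy between the separate, relaxed molecules of the two sides at M06-2X/6-311+G(d,p)//B3LYP-D3(BJ)/def2-SVP in the gas phase that comes to -39.8 kcal/mol. The sixth is a reaction energy in electronic energy between the separate, relaxed molecules of the two sides at ωB97X-D/6-311+G(d,p)//B3LYP-D3(BJ)/def2-SVP in the gas phase that comes to -39.0 kcal/mol.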